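Which bonds have to be made and broken when this reaction is read from left to right: `C1CC1[N+:5](=[CH2:1])[O-:4].Clc1cccc([C:2]#[N:8])c1>>Clc1cccc([C:2]2=[N:8][CH2:1][N:5](C3CC3)[O:4]2)c1`?

Two bonds have to be made, C1-N8 and O4-C2. The ones that give way are C1-N5, which drops to a single bond, and N8-C2, drawn triple on the left and double on the right. The step drawn here, read from left to right, is a 1,3-dipolar cycloaddition of a nitrone to a cyano group.

Take the left side one molecule at a time. The nitrone is a chain of three atoms, C1, N5 and O4. C1 is a methylene end, joined to N5 by the double bond. N5 carries the formal plus charge and O4 the formal minus charge. A cyclopropyl group stands on N5. The second molecule is a benzene ring with two substituents, a chlorine and the cyano group, placed meta to each other. C2 is the cyano carbon, the one attached to the ring, and N8 is the cyano nitrogen at the open end.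

The right side holds a single molecule with no formal charges as drawn. Its new ring has five members: one oxygen, two nitrogens and two carbons. Read from the oxygen, the ring runs O4, C2, N8, C1, N5 and closes back on O4.

In this class two molecules become one; a reaction energy here is the product side's energy less the reactant side's, taken between the separate, relaxed molecules of the two sides; the geometries, the harmonic frequencies and the energies all come from one level, B3LYP-D3(BJ)/def2-SVP in the gas phase; each species counts as an ideal gas at 1 atm, 298.15 K; what is called the entropy term is minus the temperature times the change of entropy: plus where entropy is lost, minus where it is gained. A correction of +16.5 kcal/mol leads from this step's reaction energy of -29.3 kcal/mol in electronic energy to -12.8 kcal/mol in free energy. By itself the entropy term is +13.8 kcal/mol: of two molecules' translation and rotation only one molecule's is left in the product; the remaining +2.7 kcal/mol of the correction comes from zero-point energy and thermal enthalpy. Whatever the class, over 30,148 computed steps in which two molecules become one, the largest with 28 non-hydrogen atoms, the corrections have +18.1 kcal/mol as their median, and four in five of them lie from +16.0 kcal/mol to +19.8 kcal/mol; for a similar step of a class not counted here the rule by the count of molecules says: add 18.1 kcal/mol to its electronic reaction energy; margin 2.1 kcal/mol. The margin is too narrow for some kinds of joining, though, whose correction is only about 15 kcal/mol. Counting this class alone, 69 steps give a median correction of +16.5 kcal/mol, four in five between +15.8 kcal/mol and +17.2 kcal/mol; this step lies inside that range. Knowing the class sharpens the estimate: add 16.5 kcal/mol to the electronic reaction energy of a further step to reach the one in free energy, margin 0.7 kcal/mol (how far that range reaches from its median: at least four in five of the counted steps stay within that margin); such a margin covers the correction alone and says nothing of how accurate either reaction energy is. On this step the rule by the count of molecules gives -11.2 kcal/mol against -12.8 kcal/mol computed: 1.6 kcal/mol apart, inside the count's margin of 2.1 kcal/mol. The class's rule on this step: -29.3 kcal/mol plus 16.5 kcal/mol gives -12.8 kcal/mol, which is the computed value to the tenth; here the class's rule comes nearer.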